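`[Cl:8][C:7][Cl:9].CC(C)C(C)(C)[C:6]#[CH:5]>>CC(C)C(C)(C)[C:6]1=[CH:5][C:7]1([Cl:8])[Cl:9]`

`[Cl:8][C:7][Cl:9].CC(C)(C(F)(F)F)[C:6]#[CH:5]>>CC(C)(C(F)(F)F)[C:6]1=[CH:5][C:7]1([Cl:8])[Cl:9]`

One class holds both reactions shown: taken from left to right as drawn, either one is an addition of a singlet carbene to an alkyne (a cyclopropene forms).

The single change between the two reactions is one group: an isopropyl group in the isopropyl member, a trifluoromethyl group in the trifluoromethyl member. On the left-hand side of each reaction stand two molecules. One is the carbene, whose carbon C7 bears the chlorine atoms Cl8 and Cl9. The other is a terminal alkyne, in which C5 carries a hydrogen atom and is joined by a triple bond to C6. C6 is bonded to a quaternary carbon that bears two methyl groups and the varied group. On the right-hand side of each reaction stands one molecule, which contains a three-membered ring. Two bonds are present there that the left-hand side lacks, C7-C5 and C7-C6, and they join the carbene carbon to both alkyne carbons. The C5-C6 link, triple on the left-hand side, is drawn double on the right-hand side, within the ring. No bond drawn on the left-hand side is gone. The varied group stands on the quaternary carbon, and that carbon lies between the varied group and C6 on both sides of each reaction.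

A difference of 1.0 kcal/mol or less is too close to call; above that, the lower reaction energy is the more negative or less positive one; the reaction energies compared are electronic ones, from the single level B3LYP-D3(BJ)/def2-SVP; one definition serves both members: right-hand side less left-hand side, taken between the separate, relaxed molecules of the two sides; the four numbers rest on the structures optimised in the gas phase. The isopropyl member's reaction energy in the gas phase amounts to -75.5 kcal/mol, the trifluoromethyl member's to -74.4 kcal/mol; the difference comes to 1.1 kcal/mol, and the lower value belongs to the isopropyl member. In a conductor-like polarizable continuum model of acetonitrile, -74.7 kcal/mol is computed as the reaction energy of the isopropyl member, -73.3 kcal/mol as that of the trifluoromethyl member; the isopropyl member's reaction energy is the lower of the two, by 1.4 kcal/mol. Subtracting the isopropyl member's reaction energy from the trifluoromethyl member's gives the energy of a formal exchange: the trifluoromethyl member's reaction forwards, the isopropyl member's backwards. As the medium changes, the isopropyl member's reaction energy shifts by +0.8 kcal/mol, the trifluoromethyl member's by +1.1 kcal/mol; the difference was +1.1 kcal/mol and becomes +1.4 kcal/mol: a change of 0.3 kcal/mol. For this class the count runs over 249 pairs, which draw on 147 reactions: the median sizes are 0.4 kcal/mol for the shift of a reaction energy and 0.3 kcal/mol for the change of a difference; in eight pairs out of ten the change stays at 0.8 kcal/mol or less; 101 pairs can be ranked in the gas phase, and in the conductor-like model of acetonitrile the ranking is unchanged in 77, reversed in none and lost, as too close, in 24; this pair was itself counted for the class. For one more pair from the class, no correction is applied: the difference in the gas phase is taken over in the conductor-like model of acetonitrile, and eight times out of ten that misses by 0.8 kcal/mol or less; of the 101 ranked pairs the ranking survives in 77; a difference changes by 0.3 kcal/mol in the median, a reaction energy on its own shifts by 0.4 kcal/mol: more, though not twice as much; the 0.8 kcal/mol reflects how the differences scatter, not how accurate the continuum model is. In this pair the difference changes by 0.3 kcal/mol, within the rule's 0.8 kcal/mol; in the gas phase as in the conductor-like model of acetonitrile, the lower reaction energy belongs to the isopropyl member.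

How often such an estimate holds was counted on some computed cases of the class; for further cases it may hold less often.

For steps of this kind the more reliable ωB97M-V/def2-TZVP puts the gas-phase reaction energy about 6 kcal/mol higher than B3LYP-D3(BJ)/def2-SVP does.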